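Start with the groups on the reacting atoms in `O=C(/[CH:2]=[CH:3]/c1c(-c2ccccc2)n(c2ncccc21)C)NN1C(=O)c2c(cccc2)C1.o1[cH:1][cH:7][cH:4][cH:8]1>>O=C([C@@H:2]1[C@H:3]([C@H:1]2O[C@@H:8]1[CH:4]=[CH:7]2)c1c2cccnc2n(c1-c1ccccc1)C)NN1C(=O)c2c(cccc2)C1`. Take the alkene of the substrate, C3-C2. C3 carries a fused bicyclic ring system. The ring carbon bonded to C3 stands next to a carbon with a phenyl group, and that carbon is bonded to a nitrogen with a methyl group. C2 carries a carbonyl group, and the amide nitrogen behind it is bonded to a second nitrogen, a member of a ring fused to a benzene ring. And the furan? C1 and C8 are both bonded to the ring oxygen and each carries one hydrogen, while C7 and C4 lie between them.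

The drawing shows a Diels-Alder reaction.

Which bonds have to change? Between the drawn sides, C3-C1 forms and C2-C8 forms. C3-C2 becomes a single bond, C7-C4 rises to a double bond, and C1-C7 and C4-C8 drop to single bonds. In the product the oxygen stands as a bridge between C1 and C8.

So you have some questions to ask. How long are the new bonds at the transition state? How far has each bond changed there? Which partner gives up charge to the other? OrbMol v2 (a neural network potential) produced the energies and geometries. The potential mimics ωB97M-V with def2-TZVPD. A small network taught on related steps at the potential's target DFT level corrected both geometries and energies.

Take the lengths and bond orders together, and note that bond orders (Wiberg) and charges were computed with GFN2-xTB. The transition state shows C3-C1 at 2.03 Å and C2-C8 at 2.19 Å. The new bonds have a C3-C1 bond order of 0.41 and a C2-C8 bond order of 0.31. The alkene bond of the substrate has a C3-C2 bond order of 1.38. Inside the furan ring you find a C1-C7 bond order of 1.30, a C7-C4 bond order of 1.55 and a C4-C8 bond order of 1.32.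

Now the charge. The furan has given up electron density at the transition state, and the substrate has taken up electron density at the saddle point.

That leaves the energies. For everything that comes now, barriers are counted from the separate molecules, as gas-phase electronic energy.

How large is the barrier? The calculation returns a barrier that comes to 18.2 kcal/mol. And where does the step end? The two sides differ by an energy change of -10.5 kcal/mol between the isolated, relaxed molecules of the two sides. The path started from one initial conformer. The carbonyl group on the alkene lies under the diene (endo), and the other approach is not told here.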